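Where between the starting pair and the finished ring does the transition state of this step lie? Let us put the step on the board: `C[C:7]#[N+:6][N-:4]c1ccccc1.COC[C:2]#[N:1]>>COC[c:2]1[n:4](-c2ccccc2)[n:6][c:7](C)[n:1]1`. The step drawn here, read from left to right, is a 1,3-dipolar cycloaddition of a nitrile imine to a cyano group. Partner A is `C[C:7]#[N+:6][N-:4]c1ccccc1`, which bears N4, N6 and C7, and partner B is `COC[C:2]#[N:1]`, which bears N1 and C2.

We begin by reading the drawing. C7 carries a methyl group and N4 carries a phenyl group, while C2 carries a methoxymethyl group. C7-N6 and N1-C2 are both drawn as triple bonds. Two bonds form, C7-N1 and N4-C2, and the drawing marks none that breaks. The product holds a five-membered ring, and the phenyl group stays on N4. That leaves us with several open questions. How long are the new contacts at the saddle point? How do the two new bonds stand against each other there? Which partner gives electrons? What does it cost to bend each partner into shape?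

We start with the geometry. The saddle point has a single imaginary frequency of 315i cm-1, and it shows 2.12 Å for C7-N1 and 2.31 Å for N4-C2 at the transition state. We write beside these C7-N1 measuring 1.37 Å at the product end of the path and N4-C2 measuring 1.37 Å.

Lengths alone leave the bonding open, and we want a second measure on the board. By bond order is meant the Wiberg bond order in the IAO basis, by charge the IAO charge, at B3LYP-D3(BJ)/def2-SVP. The new contacts carry a C7-N1 bond order of 0.26 at the transition state and an N4-C2 bond order of 0.20. The triple bonds of the drawing show a C7-N6 bond order of 2.14 and an N1-C2 bond order of 2.62. What do these amount to as progress along each new bond? C7-N1 stands at 20% of its change in bond order, and N4-C2 stands at 16% of its change in bond order. At the transition state, C7-N1 and N4-C2 are about equally far along. The path has a single stage, and the transition state is early.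

Now we can ask about the electrons. Partner A has given up 0.04 e of charge at the transition state, and partner B has taken up 0.04 e of charge at the transition state.

Next we turn to energies. The level is ωB97M-V/def2-TZVP//B3LYP-D3(BJ)/def2-SVP in the gas phase, the energies are given in free energy (low modes after Grimme, 1 atm) and a barrier is counted from the complex of the two partners, unless something else is named. The frontier orbitals bear on the same electron question: the gap from the HOMO of partner A to the LUMO of partner B at B3LYP-D3(BJ)/def2-SVP, 5.5 eV, is smaller than the gap from the HOMO of partner B to the LUMO of partner A at B3LYP-D3(BJ)/def2-SVP, 7.1 eV. What about the bending of each partner? The electronic distortion energy of partner A at B3LYP-D3(BJ)/def2-SVP in the gas phase, 13.9 kcal/mol, is larger than that of partner B, 2.8 kcal/mol. What do the bent partners get back from each other? The calculation finds an electronic interaction energy of -17.0 kcal/mol between the two distorted partners at the transition state at B3LYP-D3(BJ)/def2-SVP in the gas phase.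

How high is the climb? The step has a barrier of 13.7 kcal/mol above the complex of the two partners, in free energy (low modes after Grimme, 1 atm) at ωB97M-V/def2-TZVP//B3LYP-D3(BJ)/def2-SVP in the gas phase.

And where does the step end? The path closes with a reaction energy of -66.4 kcal/mol between the minima at the two ends of the path, in free energy (low modes after Grimme, 1 atm) at ωB97M-V/def2-TZVP//B3LYP-D3(BJ)/def2-SVP in the gas phase.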